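`CO[c:7]1o[cH:6][cH:2][cH:3]1.Fc1cccc(C[CH:9]=[O:5])c1`

On the board we have a furan ring with a methoxy group on C7 and a hydrogen on C6, and as its partner an aldehyde whose carbon C9 carries a hydrogen and a fluorophenylmethyl group: `CO[c:7]1o[cH:6][cH:2][cH:3]1.Fc1cccc(C[CH:9]=[O:5])c1>>CO[C@@:7]12O[C@@H:6]([CH:2]=[CH:3]1)[O:5][C@@H:9]2Cc1cccc(F)c1`. C7 and C6 both sit beside the ring oxygen, C3 is bonded to C7, and C2 is bonded to C6. Two bonds form, C7-C9 and C6-O5. C9-O5 drops to a single bond and C3-C2 rises to a double bond, while C7-C3 and C2-C6 drop to single bonds. The step drawn here, read from left to right, is a hetero-Diels-Alder reaction of a diene with a heterodienophile. In the product, C7 carries the methoxy group, the old ring oxygen, C3 and C9, and C6 carries two oxygens.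

What should we expect before any numbers? The forecaster reasoned that an aldehyde would be a poor partner for a thermal step like this one, and it expected the barrier to show that. The forecaster thought the methoxy group would help the approach of the aldehyde carbon. It judged that the match would be less than ideal, with C9 bonding at the methoxy-bearing carbon. For the whole step, one would expect the furan ring to give up its delocalization and the carbonyl pi bond to be traded for new single bonds. The forecaster reasoned that lone pairs next to C7 and C6 would pay back part of that cost, and it guessed that the step would end clearly below its start, though not by a great margin.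

Now we need a scale. The level is ωB97M-V/def2-TZVP//B3LYP-D3(BJ)/def2-SVP in the gas phase, the energies are given in electronic energy and a barrier is counted from the separated molecules, unless something else is named. How high is the saddle point? The climb comes to a barrier of 26.9 kcal/mol in electronic energy above the separated molecules at ωB97M-V/def2-TZVP//B3LYP-D3(BJ)/def2-SVP in the gas phase. The blind forecast of 27.0 kcal/mol for the barrier in electronic energy above the separated molecules at ωB97M-V/def2-TZVP//B3LYP-D3(BJ)/def2-SVP in the gas phase was 0.1 kcal/mol too high, which counts as a hit.

We now move away from the bare electronic energy, one term at a time. Zero-point energy gives us a barrier of 28.3 kcal/mol in electronic energy with zero-point energy above the separated molecules at ωB97M-V/def2-TZVP//B3LYP-D3(BJ)/def2-SVP in the gas phase. The enthalpy of activation is the enthalpy difference between the transition state and the reactants, with zero-point energy, thermal energy and the pressure-volume term included. For this step we write a barrier of 27.6 kcal/mol in enthalpy above the separated molecules at ωB97M-V/def2-TZVP//B3LYP-D3(BJ)/def2-SVP in the gas phase. Free energy takes us to a barrier of 41.9 kcal/mol in free energy (harmonic, 1 atm) above the separated molecules at ωB97M-V/def2-TZVP//B3LYP-D3(BJ)/def2-SVP in the gas phase. The treatment of the low modes leads us to a barrier of 42.7 kcal/mol in free energy (low modes after Grimme, 1 atm) above the separated molecules at ωB97M-V/def2-TZVP//B3LYP-D3(BJ)/def2-SVP in the gas phase. The standard state then gives a barrier of 40.0 kcal/mol in free energy (harmonic, 1 M) above the separated molecules at ωB97M-V/def2-TZVP//B3LYP-D3(BJ)/def2-SVP in the gas phase. With both changes in place we arrive at a barrier of 40.8 kcal/mol in free energy (low modes after Grimme, 1 M) above the separated molecules at ωB97M-V/def2-TZVP//B3LYP-D3(BJ)/def2-SVP in the gas phase.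

Where do we start the count? The two partners can form a complex at the reactant end of the path, and from that minimum we count a barrier of 31.9 kcal/mol in electronic energy above the complex of the two partners at ωB97M-V/def2-TZVP//B3LYP-D3(BJ)/def2-SVP in the gas phase.

Where does the step lead? The path closes with a reaction energy that comes to 6.1 kcal/mol in electronic energy between the minima at the two ends of the path at ωB97M-V/def2-TZVP//B3LYP-D3(BJ)/def2-SVP in the gas phase. We also note a reaction energy that comes to 12.2 kcal/mol in electronic energy between the minima at the two ends of the path at B3LYP-D3(BJ)/def2-SVP in the gas phase. The two sides show a reaction energy that comes to -3.0 kcal/mol in electronic energy between the separate, relaxed molecules of the two sides at ωB97M-V/def2-TZVP//B3LYP-D3(BJ)/def2-SVP in the gas phase. The blind forecast of -9.0 kcal/mol for the reaction energy in electronic energy between the separate, relaxed molecules of the two sides at ωB97M-V/def2-TZVP//B3LYP-D3(BJ)/def2-SVP in the gas phase was 6.0 kcal/mol too low.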